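In `COB(OC)[C@@H:9]1[O:5][O:1][O:7][C@H:6]1C>>C[CH:6]=[O:7].COB(OC)/[CH:9]=[O+:5]\[O-:1]`, two bonds have to be broken, C9-C6 and O1-O7, and two have to rise to a double bond, C9-O5 and O7-C6. The step drawn here, read from left to right, is a cycloreversion of a primary ozonide to a carbonyl oxide and a carbonyl compound.

The reactant is a five-membered ring of three oxygen atoms and two carbon atoms. Its oxygen atoms form an unbroken chain, O5, O1 and O7, with O5 bound to C9 and O7 bound to C6, and the ring closes through the direct link between the two carbons. C9 carries one hydrogen and a boron atom, and that boron atom bears two methoxy groups. C6 carries one hydrogen and a methyl group. Both ring carbons are drawn as stereocentres. The product side holds two separate molecules, neither of them cyclic and neither with a stereocentre. One is acetaldehyde, `C[CH:6]=[O:7]`, whose carbonyl group is made up of C6 and O7. The other is the carbonyl oxide `COB(/[CH:9]=[O+:5]\[O-:1])OC`, in which the boron atom stands directly on the carbon of the C9-O5 double bond. O5 bears a formal positive charge. O1 is the terminal atom of this molecule, bound to O5 alone, and bears a formal negative charge.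

The two levels differ in how the energy is computed, not in the structures: the geometries are those of B3LYP-D3(BJ)/def2-SVP; by reaction energy is meant the difference between the separate, relaxed molecules of the two sides; electronic energies in the gas phase are used throughout. The reaction energy of this step is -1.1 kcal/mol at B3LYP-D3(BJ)/def2-SVP, 2.8 kcal/mol at ωB97M-V/def2-TZVP, a shift of +3.9 kcal/mol; the two levels give the reaction energy opposite signs. In this class, with 31 steps counted, the shift has a median of +3.5 kcal/mol, eight of ten from +2.5 kcal/mol to +4.1 kcal/mol; this step, one of those counted, lies inside that span. Given a further step of the class, the reaction energy at ωB97M-V/def2-TZVP is estimated as the one at B3LYP-D3(BJ)/def2-SVP plus 3.5 kcal/mol; 1.0 kcal/mol is the margin, as far as that span reaches from the median; it is the shift's spread that the margin measures: how near either level comes to the true value is another matter. This step by the rule: -1.1 kcal/mol plus 3.5 kcal/mol comes to 2.4 kcal/mol; the value computed at ωB97M-V/def2-TZVP is 2.8 kcal/mol, 0.4 kcal/mol away, inside the margin.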